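What stands on each side of this step, and which bonds between named atoms are new and which are gone? The groups at the reacting atoms can be read off the reaction as drawn, `CN=[C:2]=[N:7]c1ccccc1Cl.C[C:3](=[O:5])[OH:4]>>C/N=[C:2](/[NH:7]c1ccccc1Cl)[O:5][C:3](C)=[O:4]`. As drawn, from left to right, this step is an addition of a carboxylic acid to a carbodiimide over a ring of six, giving the O-acylisourea.

The left side holds two molecules. The carbodiimide `CN=[C:2]=[N:7]c1ccccc1Cl` has C2 as its central carbon, with one double bond to N7 and another to a nitrogen that bears a methyl group. N7 bears a benzene ring, and a chlorine atom stands on the ring carbon next to the one bonded to N7. The carboxylic acid `C[C:3](=[O:5])[OH:4]` has C3 as its carbonyl carbon: C3 carries a methyl group, a double bond to O5 and a single bond to O4, and H4 is on O4. The right side holds one molecule, `C/N=[C:2](/[NH:7]c1ccccc1Cl)[O:5][C:3](C)=[O:4]`, which contains every atom of both molecules on the left. New on this side are N7-H4 and C2-O5; gone is O4-H4. H4 passes from O4 to N7. O5, the carbonyl oxygen of the acid, is the atom that bonds to C2. N7-C2 drops to a single bond. O5-C3 drops to a single bond, and C3-O4 rises to a double bond. In the product, C2 has three neighbours: N7, O5 and the nitrogen with the methyl group, to which its double bond runs. N7 carries the chlorinated benzene ring, the former H4 and C2. O5 links C2 to C3, and O4 is the carbonyl oxygen.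

By reaction energy is meant the difference between the separate, relaxed molecules of the two sides; all energies are electronic energies in the gas phase; one set of geometries, optimised at B3LYP-D3(BJ)/def2-SVP, serves both levels. From M06-2X/def2-TZVP to ωB97M-V/def2-TZVP this step's reaction energy goes from -15.4 kcal/mol to -16.8 kcal/mol, a shift of -1.4 kcal/mol. Among the 49 steps counted for this class, the same change of level shifts the reaction energy by -1.0 kcal/mol in the median, by -1.3 kcal/mol to -0.8 kcal/mol in eight of ten; among those counted, this step lies under that span. On a further step of the class, the reaction energy at ωB97M-V/def2-TZVP is estimated as the one at M06-2X/def2-TZVP less 1.0 kcal/mol, usually to within 0.3 kcal/mol, that span's farthest reach from its median; such a margin covers the move from one level to the other and says nothing of the error left at the second. Applied to this step, the rule turns -15.4 kcal/mol into -16.4 kcal/mol (less 1.0 kcal/mol), where ωB97M-V/def2-TZVP gives -16.8 kcal/mol; the difference, 0.4 kcal/mol, is outside the margin.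

How often such an estimate holds was counted on some computed cases of the class; for further cases it may hold less often.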